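`C[C@@H:4]([CH:7]=[C:3](O)O)[NH2:2]`

Two hydroxyl groups sit on C3, and C3 is doubly bonded to C7; next along the chain, C4 carries the amino nitrogen N2, a methyl group and a hydrogen, in the step `C[C@@H:4]([CH:7]=[C:3](O)O)[NH2:2]>>C/[CH:4]=[CH:7]/[C:3](O)(O)[NH2:2]`. Its class: steps of two public data sets, computed anew, in which bonds between the same elements form, break and change their order in the same pattern. The reactant is a single uncharged molecule, a chain of four carbons with one nitrogen and two oxygens on it. Reading the chain from the methyl end gives the methyl carbon, then C4, then C7, then C3. C7 bears one hydrogen and has its two carbon neighbours. C4 is a stereocentre as drawn, with the amino group, the methyl group, a hydrogen and C7 as its four different partners. N2 bears two hydrogens and has C4 as its one carbon neighbour. Both oxygens stay on C3 across the arrow, each with its hydrogen, and the methyl group stays on C4. No hydrogen changes its atom. The amino group is what shifts, from one end of the three-carbon unit to the other: the C4-N2 bond breaks and the C3-N2 bond forms. The C3-C7 bond drops to a single bond, and the C4-C7 bond rises to a double bond. At the saddle point the reacting atoms N2, C3, C7 and C4 form a ring of four atoms. In the product, C3 carries the amino group, both hydroxyl groups and C7, all by single bonds; the new double bond between C4 and C7 is drawn trans, with the methyl group and C3 on opposite sides, and C4 is no longer a stereocentre. Electronic energies in the gas phase, barriers from the minimum at the reactant end of the path; both levels on geometries from B3LYP-D3(BJ)/def2-SVP. This step's barrier reads 70.9 kcal/mol at M06-2X/def2-TZVP and 68.6 kcal/mol at ωB97M-V/def2-TZVP, a move by -2.3 kcal/mol. For that change the class's median is -1.5 kcal/mol over 181 steps computed alike; eight of ten lie between -2.2 kcal/mol and -0.9 kcal/mol; this step lies under the lower end of that span. What to allow for on a next step of this class computed alike: 0.7 kcal/mol around the barrier at M06-2X/def2-TZVP with the class's median added, as in eight of ten or more of these steps. This step's own sum, 69.4 kcal/mol, misses its barrier at ωB97M-V/def2-TZVP by 0.8 kcal/mol: more than the allowance; taken as it is, the barrier at M06-2X/def2-TZVP misses that at ωB97M-V/def2-TZVP by 2.3 kcal/mol; this step is itself among the 181 steps counted.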